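The case under discussion is drawn as `CC(C)(C)c1cc[c:2]([N+:8]#[C-:1])cc1>>CC(C)(C)c1cc[c:2]([C:1]#[N:8])cc1`. On the left, the ring carbon C2 bears an isocyano group: C2 is bonded to N8, and N8 is joined by a triple bond to the terminal carbon C1. The formal charges of that group stand as drawn, plus on N8 and minus on C1. The two ring positions next to C2 carry hydrogen only, and the position opposite C2 on the six-membered ring bears a tert-butyl group. That group appears unchanged on both sides of the arrow.

On the right, the same ring carries a cyano group: C2 is now bonded to C1, and C1 is joined by a triple bond to N8. Neither atom of this group bears a formal charge. Two bonds therefore change at the ring carbon: C2-C1 forms and C2-N8 breaks. The triple bond of the two-atom group stands on both sides of the arrow, so the group stays whole as drawn and only the atom by which it is attached to C2 differs. The molecular formula is also the same on both sides, so the step is an isomerisation with one reactant and one product. The carbon of the group thus takes the place of its nitrogen on C2, and no other atom in the drawing changes its bonding partners. What the drawings leave open is how high the barrier to this exchange at C2 stands.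

No structure was relaxed in a solvent: each number there rests on single points at the gas-phase geometries and is set against the gas phase; energies are electronic, at B3LYP-D3(BJ)/def2-SVP, the barrier counted from the minimum at the reactant end of the path; 0.5 kcal/mol or less counts as about the same. The calculation gives a barrier of 42.0 kcal/mol in the gas phase. The saddle point in question links the isocyano structure on the left with the cyano structure on the right. In acetonitrile the conductor-like model raises the barrier by 0.1 kcal/mol and SMD lowers it by 0.7 kcal/mol: the first counts as about the same as in the gas phase. In toluene the conductor-like model raises the barrier by 0.1 kcal/mol and SMD lowers it by 0.4 kcal/mol: both count as about the same as in the gas phase. Between the two solvents in the conductor-like model the barrier differs by 0.0 kcal/mol, which counts as about the same. The charges are IAO charges. The labelled atoms are the ring carbon C2, the nitrogen N8 and the terminal carbon C1 of the isocyano group as drawn; at them C2-C1 forms and C2-N8 breaks. The labelled atoms bear about as much charge, whatever its sign, at the transition state as at the reactant end of the path. Of every 100 steps computed alike whose labelled atoms bear about as much charge, signs aside, at the transition state, acetonitrile in the conductor-like model lowers the barrier in 54, leaves it about the same in 33 and raises it in 13: this step is one of the 33 with about the same barrier; in SMD acetonitrile lowers this step's barrier.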